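`Cc1ccc([N:1]=[N+:8]=[N-:2])cc1.O=[N+]([O-])[CH:5]=[CH2:6]`

Let me fix the one place that changes: the group on N1. Five groups are tried there: 4-methylphenyl, 3-fluorophenyl, 4-chlorophenyl, 4-fluorophenyl and 4-cyanophenyl. The partner stays the same throughout. I take the methyl case as my drawing: `Cc1ccc([N:1]=[N+:8]=[N-:2])cc1.O=[N+]([O-])[CH:5]=[CH2:6]>>Cc1ccc([N:1]2[N:8]=[N:2][C@@H:5]([N+](=O)[O-])[CH2:6]2)cc1`.

I read it atom by atom. The azide `Cc1ccc([N:1]=[N+:8]=[N-:2])cc1` is a chain of three nitrogens, N1, N8 and N2, with the aryl ring on N1. The partner `[CH2:6]=[CH:5][N+](=O)[O-]` has two alkene carbons. C5 carries the nitro group, and C6 is the methylene end. Two bonds form. N1 bonds to C6 and N2 bonds to C5, in the same step. C6-C5 drops to a single bond, and so does N1-N8. The product as drawn holds a five-membered ring. Its atoms are N1, N8, N2, C5 and C6. The nitro group stays on C5. All of this is common to the five members.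

Now what differs. I look at the other azides: `[N-:2]=[N+:8]=[N:1]c1cccc(F)c1`, `[N-:2]=[N+:8]=[N:1]c1ccc(Cl)cc1`, `[N-:2]=[N+:8]=[N:1]c1ccc(F)cc1` and `N#Cc1ccc([N:1]=[N+:8]=[N-:2])cc1`. Same chain, same labels. The change lies on the phenyl ring attached to N1. A ring carbon is bonded to N1 in all five. The substituent sits elsewhere on that ring, and a reacting atom carries none of it directly.

I sort by place. Four members carry the group on the ring carbon opposite the one bonded to N1. The 3-fluorophenyl member carries its fluorine on the carbon next to that opposite carbon. I sort by element too. Three members carry a halogen, two of them fluorine and one chlorine. The 4-methylphenyl member has a methyl group, and the 4-cyanophenyl member has a cyano group. The two fluorine members form a pair: same atom, different place.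

Three things are open. How high is each barrier? What else changes from member to member along with it? What do the two new bonds look like at the saddle point?

I fix my terms before any energy. Energies are given in electronic energy at ωB97M-V/def2-TZVP//B3LYP-D3(BJ)/def2-SVP in the gas phase and a barrier is counted from the separated molecules, unless something else is named.

I set neighbours side by side. The barrier in electronic energy above the separated molecules at ωB97M-V/def2-TZVP//B3LYP-D3(BJ)/def2-SVP in the gas phase for the 4-methylphenyl member, 14.7 kcal/mol, is lower than that for the 3-fluorophenyl member, 15.9 kcal/mol. The next pair is the chlorine and fluorine azides with the halogen on the opposite carbon: the barrier in electronic energy above the separated molecules at ωB97M-V/def2-TZVP//B3LYP-D3(BJ)/def2-SVP in the gas phase for the 4-chlorophenyl member, 15.3 kcal/mol, and that for the 4-fluorophenyl member, 14.8 kcal/mol, are about the same. That leaves the cyano azide, and the calculation assigns it a barrier of 16.6 kcal/mol in electronic energy above the separated molecules at ωB97M-V/def2-TZVP//B3LYP-D3(BJ)/def2-SVP in the gas phase for the 4-cyanophenyl member. Over all five, I write down a range of 1.9 kcal/mol between the lowest and the highest value of the barrier in electronic energy above the separated molecules at ωB97M-V/def2-TZVP//B3LYP-D3(BJ)/def2-SVP in the gas phase in the series.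

I take one quantity at a time, and the energy of the whole step comes next. Does the reaction energy change from member to member along with the barrier? In rising order of the reaction energy in electronic energy between the separate, relaxed molecules of the two sides at ωB97M-V/def2-TZVP//B3LYP-D3(BJ)/def2-SVP in the gas phase: the 4-methylphenyl member, -29.3 kcal/mol, and the 3-fluorophenyl member, -29.1 kcal/mol, and the 4-chlorophenyl member, -29.0 kcal/mol, and the 4-cyanophenyl member, -28.9 kcal/mol, and the 4-fluorophenyl member, -28.9 kcal/mol, about the same.

I leave the energies and go to the geometry of the saddle point. Two distances concern me, N1-C6 and N2-C5. I keep the same sequence of members as with the barriers. N1-C6 at the transition state of the 4-methylphenyl member, 2.01 Å, is shorter than N2-C5, 2.20 Å. Beside it, N2-C5 at the transition state of the 3-fluorophenyl member, 2.20 Å, is longer than N1-C6, 2.04 Å. Chlorine next: N2-C5 at the transition state of the 4-chlorophenyl member, 2.19 Å, is longer than N1-C6, 2.02 Å. Then the fluorine on the opposite carbon: N1-C6 at the transition state of the 4-fluorophenyl member, 2.01 Å, is shorter than N2-C5, 2.20 Å. And the cyano group: N1-C6 at the transition state of the 4-cyanophenyl member, 2.05 Å, is shorter than N2-C5, 2.19 Å.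

I need one more term. By bond order is meant the Wiberg bond order in the IAO basis, at B3LYP-D3(BJ)/def2-SVP.

How evenly do the two bonds change? I note a synchronicity of 0.86 at the transition state of the 4-methylphenyl member and a synchronicity of 0.89 at the transition state of the 3-fluorophenyl member. Beside them go a synchronicity of 0.87 at the transition state of the 4-chlorophenyl member and a synchronicity of 0.86 at the transition state of the 4-fluorophenyl member. Then comes a synchronicity of 0.90 at the transition state of the 4-cyanophenyl member.

How far have the two bonds come at that point? I go through the members once more. The two forming bonds have made 37% of their change in bond order on average at the transition state of the 4-methylphenyl member. Likewise, the two forming bonds have made 36% of their change in bond order on average at the transition state of the 3-fluorophenyl member. For the chlorine azide, the two forming bonds have made 37% of their change in bond order on average at the transition state of the 4-chlorophenyl member. For the fluorine on the opposite carbon, the two forming bonds have made 37% of their change in bond order on average at the transition state of the 4-fluorophenyl member. With the cyano group, the two forming bonds have made 36% of their change in bond order on average at the transition state of the 4-cyanophenyl member.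

One question on position along the path remains. The transition state is early in all five members.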